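In `C=C[N:3]=[N+:9]=[N-:5].c1coc(C[C:7]#[CH:2])n1>>C=C[n:3]1[n:9][n:5][cH:2][c:7]1Cc1ncco1`, a vinyl group sits on N3, one end of the three-nitrogen chain of the azide. The central atom of that chain, N9, carries a formal positive charge, and the other end, N5, carries a formal negative charge and no substituent. The partner is a terminal alkyne: C2 bears the hydrogen and C7 bears a methylene group. This methylene carbon joins C7 to an oxazole, a five-membered ring of three carbons, one oxygen and one nitrogen; the point of attachment is the ring carbon that stands between the oxygen and the nitrogen. The azide adds by its two ends across the C7-C2 triple bond: N3-C7 forms, N5-C2 forms, and no bond breaks. The product holds a new five-membered ring of N3, N9, N5, C2 and C7, with no formal charge on it; N3 bears the vinyl group, C7 the methylene group and C2 its hydrogen.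

52 reactions that we have computed ourselves make up a card (a summary in numbers, counted over reactions of one class) of this reaction's class: each is, as drawn, a 1,3-dipolar cycloaddition of an azide to an alkyne; these reactions all pair an azide with a terminal alkyne; where a reaction has more than one path, the card counts the one that bonds the substituted carbon of the alkyne to the substituted nitrogen of the azide. The card's reactions differ from one another in the group on the azide's nitrogen and the group on the methylene carbon beside a terminal triple bond; in all else that is drawn they are alike. The setting: electronic energy, ωB97M-V/def2-TZVP//B3LYP-D3(BJ)/def2-SVP, the gas phase; a barrier is measured from the separated molecules. On the card the middle eight tenths of the barriers run from 16.4 kcal/mol to 19.3 kcal/mol, around a median of 18.0 kcal/mol. On its own members, one left out at a time, the card's estimate errs by 1.1 kcal/mol on the mean and stays within two kcal/mol for 88% of them. Made without this reaction, the estimate is 18.0 kcal/mol. For this reaction the calculation gives a barrier of 18.1 kcal/mol. Held against the range that eight in ten of the card's barriers fill, this barrier lies inside it. Estimate and calculation lie 0.1 kcal/mol apart, the estimate too low; on the mean the card errs by 1.1 kcal/mol, so this miss is the smaller. At the saddle point, N3-C7 measures 2.20 Å to 2.25 Å in eight of ten of the card's reactions, 2.23 Å by the card's estimate and 2.24 Å in the calculation; N5-C2 measures 2.10 Å to 2.16 Å in eight of ten of the card's reactions, 2.12 Å by the card's estimate and 2.11 Å in the calculation. Of the two forming bonds, estimate and calculation have the same one as the longer: N3-C7.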